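Two bonds have to be made in `N#CC[C:3]#[N+:5][S-:4].C[C:9](C)=[CH:1]OC(F)(F)F>>C[C:9]1(C)[S:4][N:5]=[C:3](CC#N)[C@H:1]1OC(F)(F)F`: C3-C1 and S4-C9 are the new bonds, and no bond breaks outright. C1-C9 is drawn double on the left and drops to a single bond on the right. C3-N5 is drawn triple on the left and double on the right. As drawn, from left to right, this step is a 1,3-dipolar cycloaddition of a nitrile sulfide to an alkene.

Let us walk round the two partners on the board. In `N#CC[C:3]#[N+:5][S-:4]` the chain runs from S4 through N5 to C3, with the formal positive charge on N5 and the formal negative charge on S4. C3 carries a methylene group, and that methylene carries the cyano group. In `C[C:9](C)=[CH:1]OC(F)(F)F` C9 carries two methyl groups, and C1 carries a hydrogen and the trifluoromethoxy group. In the drawn product the carbon end of the chain is joined to C1 and the sulfur end to C9. That product holds a five-membered ring. Going round it we meet S4, N5, C3, C1 and C9, and every substituent stays on the atom that carried it on the left.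

Open for us are the place of the transition state on the path, the height of its barrier, and the number of stages in which the bonds change.

For all the energies we write up here, the level is B3LYP-D3(BJ)/def2-SVP in the gas phase and the energies are given in electronic energy, unless something else is named; a barrier is counted from the complex of the two partners. By bond order is meant the Wiberg bond order in the IAO basis. We put our eyes on the pairs C3-C1 and S4-C9, and in the calculation at 2% of the stretch of the path in which the bonds change the electronic energy at B3LYP-D3(BJ)/def2-SVP in the gas phase is 10.0 kcal/mol above the complex of the two partners, with C3-C1 at 2.57 Å (bond order 0.05), S4-C9 at 3.08 Å (0.05).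

Where does the transition state lie? The transition state lies at 27% of the stretch of the path in which the bonds change. How high does it stand? The calculation gives a 15.0 kcal/mol barrier in electronic energy above the complex of the two partners at B3LYP-D3(BJ)/def2-SVP in the gas phase. Next to that comes a 17.6 kcal/mol barrier in electronic energy above the complex of the two partners at ωB97M-V/def2-TZVP//B3LYP-D3(BJ)/def2-SVP in the gas phase.

Does this saddle point stand nearer the reactant end or the product end? Judged by how far the bond changes have come, the transition state is early. In how many stages do the bonds change? Along the path the bonds change in one stage. Where on the stretch does each new bond reach its midpoint? C3-C1 is half changed at 38% of the stretch of the path in which the bonds change, and S4-C9 is half changed at 46% of that stretch.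

Now we look again at C3-C1 and S4-C9: at 74% of the stretch of the path in which the bonds change the electronic energy at B3LYP-D3(BJ)/def2-SVP in the gas phase is 12.1 kcal/mol below the complex of the two partners, with C3-C1 at 1.58 Å (bond order 0.92), S4-C9 at 2.49 Å (0.70). At 74% of that stretch the path is not yet at its end: the energy there lies 25.5 kcal/mol above the minimum at the product end of the path. The calculation finds a reaction energy in electronic energy between the minima at the two ends of the path at B3LYP-D3(BJ)/def2-SVP in the gas phase that comes to -37.6 kcal/mol. With the geometries unchanged, a better level, ωB97M-V/def2-TZVP, gives this step a reaction energy of -47.6 kcal/mol.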